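All the forecaster could see were the structures, the bonds that change, the level and the medium, with no number from the calculation. The step as drawn is `CC(C)C[CH2:8][S:9][S@:3](C)=[O:5]>>CC(C)C[CH:8]=[S:9].C[S:3][OH:5]`.

The step drawn here, read from left to right, is a syn elimination of a thiosulfinate over five centres, giving a thiocarbonyl compound and a sulfenic acid.

Reading the left side atom by atom: C8 carries H8, a second hydrogen and the alkyl chain, and it is bonded to S9. S9 is bonded to S3, and S3 carries a methyl group and O5. Going across the arrow, H8-C8 breaks, H8-O5 forms and S9-S3 breaks. C8-S9 rises to a double bond and S3-O5 drops to a single bond. The reacting atoms H8, C8, S9, S3 and O5 form a ring of five atoms at the transition state. The right side holds two separate molecules, so one molecule goes in and two come out.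

The forecaster reasoned that S9-S3 was long and weak, so that breaking it would cost relatively little. It reasoned that the sulfinyl oxygen would take up the proton readily. The forecaster thought that the acute hydrogen transfer inside the ring would keep the barrier from being very low. A definite barrier height was expected from these opposing pulls. The forecaster expected H8-C8 to be stretched well beyond its normal length, with the hydrogen not yet fully on O5. S9-S3 should also be clearly stretched at the saddle point. Bond breaking and bond making should both be advanced but incomplete there, and the forecaster concluded that the transition state would be central.

Now for the calculation, starting with the height of the climb. What follows is electronic energy at ωB97M-V/def2-TZVP on geometries from B3LYP-D3(BJ)/def2-SVP in the gas phase, with each barrier counted from the minimum at the reactant end of the path, wherever nothing else is named. The calculation gives a barrier that comes to 26.3 kcal/mol in electronic energy above the minimum at the reactant end of the path at ωB97M-V/def2-TZVP//B3LYP-D3(BJ)/def2-SVP in the gas phase. The blind forecast of 29.0 kcal/mol for the barrier in electronic energy above the minimum at the reactant end of the path at ωB97M-V/def2-TZVP//B3LYP-D3(BJ)/def2-SVP in the gas phase came out 2.7 kcal/mol too high. For the step as a whole, the computed path has a 15.6 kcal/mol reaction energy in electronic energy between the minima at the two ends of the path at ωB97M-V/def2-TZVP//B3LYP-D3(BJ)/def2-SVP in the gas phase.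

Next, the geometry, bond by bond. On the carbon side, the optimised structures have H8-C8 at 1.11 Å at the reactant end of the path and then H8-C8 at 1.38 Å at the transition state. The forecast of 1.38 Å for H8-C8 came out exactly right, which counts as a hit. Over on the oxygen side, the same saddle point has H8-O5 at 1.22 Å, set against H8-O5 at 0.98 Å at the product end of the path. Now the sulfur-sulfur bond, with S9-S3 at 2.24 Å at the reactant end of the path and then S9-S3 at 2.60 Å at the transition state. The forecast of 2.55 Å for S9-S3 came out 0.05 Å too short, which counts as a hit. The ring of reacting atoms has an angle H8-C8-S9-S3 of -1° at the transition state.

What does the motion over the saddle look like? The saddle point carries a single imaginary frequency of 1322i cm-1. H8-C8 makes up 52% of the stretching of the three forming and breaking bonds in the imaginary mode, H8-O5 makes up 48% of the stretching of the three forming and breaking bonds in the imaginary mode, and S9-S3 makes up 0% of the stretching of the three forming and breaking bonds in the imaginary mode.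

How far has each bond come? For this question, the bond orders are of Wiberg's kind, in the IAO basis and the charges are IAO charges, at B3LYP-D3(BJ)/def2-SVP. The saddle point shows a bond order of 0.46 for H8-O5 at the transition state, a bond order of 0.42 for H8-C8 and a bond order of 0.40 for S9-S3. The bond order of H8-C8 at the transition state, 0.42, and that of S9-S3, 0.40, are about the same. The two bonds that stay in place show a bond order of 1.36 for C8-S9 at the transition state and a bond order of 1.10 for S3-O5.

A note on the charges, each atom taken from the reactant to the saddle point. The sulfinyl sulfur has S3 with a charge of 0.95 e at the reactant end of the path and S3 with a charge of 0.68 e at the transition state. Its oxygen has O5 with a charge of -0.79 e at the reactant end of the path and O5 with a charge of -0.65 e at the transition state. The moving hydrogen has H8 with a charge of 0.16 e at the reactant end of the path and H8 with a charge of 0.24 e at the transition state.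

Last, the overall shape of the path. The path has a single stage, and along the path H8-C8 and H8-O5 change together. H8-O5 stands at 54% of its change in bond order at the transition state, H8-C8 stands at 56% of its change in bond order, and S9-S3 stands at 51% of its change in bond order. At the transition state, H8-O5 and S9-S3 are about equally far along. The three forming and breaking bonds have made 54% of their change in bond order on average at the transition state. The blind forecast that the transition state would be central holds: this is a central transition state.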